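Which bonds change in the step `C[CH2:8][C@H:2](C=O)[N+:3](C)(C)[O-:6]>>C/[CH:8]=[CH:2]/C=O.C[N:3](C)[OH:6]`, and what barrier does the calculation give for it?

As drawn, from left to right, this step is a Cope elimination.

In the reactant `C[CH2:8][C@H:2](C=O)[N+:3](C)(C)[O-:6]`, C2 carries an aldehyde group, a hydrogen and N3, and it is a stereocentre as drawn. N3 bears two methyl groups and O6, with a positive formal charge on N3 and a negative one on O6. The reactant is an amine oxide. Next to C2 stands C8, a methylene carbon that bears a methyl group and H8. H8 passes from C8 to O6: the H8-C8 bond breaks and the H8-O6 bond forms. The C2-N3 bond breaks, and C8-C2 rises to a double bond. The products are `C/[CH:8]=[CH:2]/C=O`, an unsaturated aldehyde with its methyl and aldehyde groups trans across that double bond, and `C[N:3](C)[OH:6]`, a neutral hydroxylamine with the former H8 on O6.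

A solvent model enters by single points alone, on the geometries optimised in the gas phase; the zero of every barrier is the reactant at its lowest located minimum; the barriers told here are electronic energies, all at B3LYP-D3(BJ)/def2-SVP.

This step's barrier is 10.5 kcal/mol in the gas phase and 15.7 kcal/mol in a conductor-like polarizable continuum model of acetonitrile, and the shift is +5.2 kcal/mol.

Looking at all 73 counted steps of this class, a median shift of +4.5 kcal/mol is found, and a span of +2.5 kcal/mol to +5.5 kcal/mol for eight of ten; this step belongs to those counted and lies within that span.

When a further step of the class is taken up, add 4.5 kcal/mol to the value in the gas phase, and the result estimates that step's barrier in the conductor-like model of acetonitrile; the margin that goes with the estimate is 2.0 kcal/mol, the farthest that the span runs from its median; the margin is as wide as the shift scatters in the class and says nothing of a model's accuracy.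

On the present step 10.5 kcal/mol plus 4.5 kcal/mol comes out at 15.0 kcal/mol; the barrier computed in the conductor-like model of acetonitrile is 15.7 kcal/mol; the gap, 0.7 kcal/mol, lies inside the margin; the barrier in the gas phase, left as it is, lies 5.2 kcal/mol from the value computed in the conductor-like model of acetonitrile. On the same geometries the more reliable ωB97M-V/def2-TZVP gives this step a gas-phase barrier of 23.8 kcal/mol.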